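Take nothing on trust, and start with the drawing. The step as drawn is `C[C:4]1=[C:11](OC(F)(F)F)[CH2:3][CH:8]=[CH:1][CH2:10]1>>C[c:4]1[c:11](OC(F)(F)F)[cH:3][cH:8][cH:1][cH:10]1.[H][H]`. In the reactant, `C[C:4]1=[C:11](OC(F)(F)F)[CH2:3][CH:8]=[CH:1][CH2:10]1`, six carbons form the ring. C3 and C10 are its two methylene carbons, and each gives up one hydrogen: H3 from C3, H10 from C10. Next to C3 stands C11, which bears the trifluoromethoxy group; next to C10 stands C4, which bears the methyl group. One ring double bond joins C11 and C4, the other joins C8 and C1, with C8 beside C3 and C1 beside C10. The product ring, `C[c:4]1[cH:10][cH:1][cH:8][cH:3][c:11]1OC(F)(F)F`, still carries both groups on C4 and C11, and H3 and H10 leave it as `[H][H]`.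

As drawn, from left to right, this step is a loss of dihydrogen from a cyclohexa-1,4-diene to an arene.

The drawing demands three changes: H3-H10 forms, H3-C3 breaks and C10-H10 breaks. C3 and C10 share no bond, so H3 and H10 start on separate carbons.

Terms first, for a sceptic: barriers are counted from the minimum at the reactant end of the path; unless something else is named they are given in electronic energy, in the gas phase, at B3LYP-D3(BJ)/def2-SVP; charges are IAO charges and bond orders are Wiberg bond orders in the IAO basis.

Where along the path does the transition state lie? The transition state comes at 35% of the stretch of the path in which the bonds change. Look at H3 and H10, and at what still ties them to C3 and C10. At 35% of the stretch of the path in which the bonds change the electronic energy at B3LYP-D3(BJ)/def2-SVP in the gas phase is 48.6 kcal/mol above the minimum at the reactant end of the path, with H3-H10 at 1.03 Å (bond order 0.43), H3-C3 at 1.50 Å (0.46), C10-H10 at 1.50 Å (0.46).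

How high is that climb, and what does a second level say? The climb comes to a 48.6 kcal/mol barrier in electronic energy above the minimum at the reactant end of the path at B3LYP-D3(BJ)/def2-SVP in the gas phase. Beside it stands a 52.1 kcal/mol barrier in electronic energy above the minimum at the reactant end of the path at ωB97M-V/def2-TZVP//B3LYP-D3(BJ)/def2-SVP in the gas phase.

C3 and C10 have different neighbours, C11 and C4. Do H3-C3 and C10-H10 break in turn, or as a pair? Along the path H3-C3 and C10-H10 change together. At the transition state, has one of those two bonds got ahead of the other? H3-C3 and C10-H10 are about equally far along at the transition state. And how much of the bond-order change across all three bonds has been made there? The three forming and breaking bonds have made 48% of their change in bond order at the transition state, on average: by that measure (under 40% early, over 60% late) it is central; where it lies on the way, in per cent of the stretch, is another measure.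

What of H3 and H10 further along, and what is left of their ties to C3 and C10? At 73% of the stretch of the path in which the bonds change the electronic energy at B3LYP-D3(BJ)/def2-SVP in the gas phase is 34.2 kcal/mol above the minimum at the reactant end of the path, with H3-H10 at 0.78 Å (bond order 0.86), H3-C3 at 1.90 Å (0.10), C10-H10 at 1.90 Å (0.10). The point at 73% of that stretch is not the path's end: its energy stands 35.2 kcal/mol above the minimum at the product end of the path. The calculation finds a reaction energy of -1.0 kcal/mol in electronic energy between the minima at the two ends of the path at B3LYP-D3(BJ)/def2-SVP in the gas phase.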